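`C/[N+:8]([O-:1])=[CH:6]/c1cccc(Cl)c1.C1CC1[C:4]#[CH:5]`

Five atoms make up the ring in which the bonds change: O1, N8, C6, C5 and C4. Three of them belong to one partner and two to the other, and the reaction as drawn is `C/[N+:8]([O-:1])=[CH:6]/c1cccc(Cl)c1.C1CC1[C:4]#[CH:5]>>C[N:8]1[O:1][C:4](C2CC2)=[CH:5][C@@H:6]1c1cccc(Cl)c1`. As drawn, from left to right, this step is a 1,3-dipolar cycloaddition of a nitrone to an alkyne.

The nitrone carries O1, N8 and C6. N8 bears a methyl group and the formal positive charge, O1 bears the formal negative charge, and C6, joined to N8 by a double bond, bears one hydrogen and a benzene ring with chlorine in the meta position. The alkyne carries C4 and C5, which share a triple bond; C4 bears the cyclopropyl group and C5 a hydrogen. Around the ring, O1 is bound to N8, N8 to C6 and C5 to C4, and the two gaps lie between C6 and C5 and between O1 and C4.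

Two bonds form, C6-C5 and O1-C4. The oxygen thus joins the carbon that bears the cyclopropyl group, and C6 joins the terminal carbon of the alkyne. In the drawn product, C6-N8 drops to a single bond, C5-C4 stands as a double bond, and C6 is a stereocentre.

What the structures leave open is the height of the saddle point on this path and its place along the way. For what comes next, by bond order is meant the Wiberg bond order in the IAO basis, by charge the IAO charge. What follows is electronic energy at B3LYP-D3(BJ)/def2-SVP in the gas phase, with each barrier counted from the complex of the two partners, wherever nothing else is named.

The atoms to look at along the path are C6 with C5 and O1 with C4. Once 3% of the stretch of the path in which the bonds change lies behind, the electronic energy at B3LYP-D3(BJ)/def2-SVP in the gas phase has come to 11.3 kcal/mol above the complex of the two partners; C6-C5 measures 2.63 Å (bond order 0.05), O1-C4 measures 2.49 Å (0.06).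

Where does the transition state lie? 40% of the stretch of the path in which the bonds change lies before the transition state.

How high does it stand? The calculation gives a barrier of 20.7 kcal/mol at B3LYP-D3(BJ)/def2-SVP in the gas phase, in electronic energy, above the complex of the two partners. Beside it stands a barrier of 22.7 kcal/mol at ωB97M-V/def2-TZVP//B3LYP-D3(BJ)/def2-SVP in the gas phase, in electronic energy, above the complex of the two partners.

How far have the bond changes come at that saddle point? Judged by how far the bond changes have come at the transition state, 32% on average (under 40% early, over 60% late), the transition state is early; the per cent of the stretch says where it lies on the way, which is another measure. The path has a single stage.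

Beyond the transition state, the atoms to look at are again C6 with C5 and O1 with C4. Once 74% of the stretch of the path in which the bonds change lies behind, the electronic energy at B3LYP-D3(BJ)/def2-SVP in the gas phase has come to 0.8 kcal/mol above the complex of the two partners; C6-C5 measures 1.75 Å (bond order 0.82), O1-C4 measures 1.78 Å (0.70). The point at 74% of that stretch is not the path's end: its energy stands 35.5 kcal/mol above the minimum at the product end of the path. The step has a reaction energy of -34.7 kcal/mol at B3LYP-D3(BJ)/def2-SVP in the gas phase, in electronic energy, between the minima at the two ends of the path.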